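`[H]/[N:2]=[C:1](\C)[N:4]=[C:5]=C.C=[CH:9]N`

Student: How high is the barrier for this step, and how much does the number move when the level of theory changes?

Tutor: Begin with the bonds. Two bonds must be made: C5-C9 forms between the two molecules, and N2-H9 forms as the hydrogen arrives at the imine nitrogen. One bond must go: C9-H9 breaks. The partners are `[H]/[N:2]=[C:1](\C)[N:4]=[C:5]=C` and `C=[CH:9]N`, and the product is `C=[C:5](/[N:4]=[C:1](/C)[NH2:2])[C:9](=C)N`. Read the labels along the first molecule: N2 is doubly bonded to C1, C1 is singly bonded to N4, and N4 is doubly bonded to C5, which carries a further double bond to a terminal methylene carbon. In the second molecule C9 bears the amino group and H9. In the product the double bonds have moved. C1-N2 drops to a single bond, C1-N4 rises to a double bond, and C5-N4 drops to a single bond. Count the reacting atoms around: C1, N2, H9, C9, C5, N4. At the saddle point they form a ring of six atoms.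

Now the energies need a convention, stated once: what follows is electronic energy at B3LYP-D3(BJ)/def2-SVP in the gas phase wherever nothing else is named, with each barrier counted from the separated molecules. How high is the climb at the level where the geometries were found? The calculation gives a barrier of 22.1 kcal/mol in electronic energy above the separated molecules at B3LYP-D3(BJ)/def2-SVP in the gas phase.

What do the other levels give for those same optimised structures? Take the level with the closest name next. There the calculation gives a barrier of 29.3 kcal/mol in electronic energy above the separated molecules at B3LYP/def2-SVP//B3LYP-D3(BJ)/def2-SVP in the gas phase. Against the starting level, going from B3LYP-D3(BJ)/def2-SVP to B3LYP/def2-SVP//B3LYP-D3(BJ)/def2-SVP, in electronic energy in the gas phase, raises the barrier, counted from the separated molecules, by 7.2 kcal/mol.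

Then comes the remaining level, for which the calculation gives a barrier of 31.1 kcal/mol in electronic energy above the separated molecules at ωB97M-V/def2-TZVP//B3LYP-D3(BJ)/def2-SVP in the gas phase. As for its shift, going from B3LYP-D3(BJ)/def2-SVP to ωB97M-V/def2-TZVP//B3LYP-D3(BJ)/def2-SVP, in electronic energy in the gas phase, raises the barrier, counted from the separated molecules, by 9.0 kcal/mol.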